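Student: Which bonds change when this ring meets the imine, and how high is the climb?

Tutor: Begin with the drawing itself: `O=C1CC[N+:4](=[CH2:1])[N-:9]1.C/[N:3]=[CH:5]/CCC#N>>C[N:3]1[N:9]2C(=O)CC[N:4]2[CH2:1][C@H:5]1CCC#N`. The left-hand partner is a five-membered ring with a ring carbonyl group and two methylene groups in it. N4 carries the formal positive charge and a double bond to the exocyclic methylene carbon C1. N9 carries the formal negative charge; it is bonded to N4 and to the carbonyl carbon. The other partner is an imine. N3 bears a methyl group and a double bond to C5. C5 bears one hydrogen and a chain of two methylene groups that ends in the cyano group.

On the right-hand side C1 is bonded to C5, and N9 is bonded to N3. C1-C5 is a new bond, and N9-N3 is a new bond. C1-N4 drops to a single bond, and C5-N3 drops to a single bond. The product as drawn has two five-membered rings that share a nitrogen-nitrogen bond. The methyl group stays on N3, the cyano chain stays on C5, and the carbonyl group stays next to N9.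

As drawn, from left to right, this step is a 1,3-dipolar cycloaddition of an azomethine imine to an imine. This way round is one of two ways in which these two partners could add; calculation alone does not settle which way such partners take in an experiment.

Before any numbers, two conventions. In what follows, energies are given in electronic energy at B3LYP-D3(BJ)/def2-SVP in the gas phase and a barrier is counted from the complex of the two partners, unless something else is named. This step's numbers are for its endo transition state. For the bonds, bond orders are Wiberg bond orders in the IAO basis and charges are IAO charges.

The atoms to look at on the way are C1 with C5 and N9 with N3. 24% into the stretch of the path in which the bonds change, the electronic energy at B3LYP-D3(BJ)/def2-SVP in the gas phase stands at 24.8 kcal/mol above the complex of the two partners; C1-C5 is 2.22 Å long (bond order 0.23), N9-N3 is 2.49 Å long (0.12).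

Where does the transition state lie? The transition state is reached at 43% of the stretch of the path in which the bonds change. How far have the two forming bonds come there? The two forming bonds have made 43% of their change in bond order at the transition state, on average: by that measure (under 40% early, over 60% late) it is central; where it lies on the way, in per cent of the stretch, is another measure. How high does the path stand at that point? The calculation gives a 30.8 kcal/mol barrier at B3LYP-D3(BJ)/def2-SVP in the gas phase, in electronic energy, above the complex of the two partners. Beside that stands a 35.5 kcal/mol barrier at ωB97M-V/def2-TZVP//B3LYP-D3(BJ)/def2-SVP in the gas phase, in electronic energy, above the complex of the two partners.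

Do C1-C5 and N9-N3 change together or one after the other? Along the path N9-N3 lags behind C1-C5. Which of the two has come further at the transition state? At the transition state, N9-N3 is less advanced than C1-C5. The path has a single stage.

Now return to C1-C5 and N9-N3 beyond the transition state. 99% into the stretch of the path in which the bonds change, the electronic energy at B3LYP-D3(BJ)/def2-SVP in the gas phase stands at 15.0 kcal/mol above the complex of the two partners; C1-C5 is 1.55 Å long (bond order 0.96), N9-N3 is 1.54 Å long (0.89). The path goes on beyond the point at 99% of that stretch: the energy there is still 15.0 kcal/mol above the minimum at the product end of the path. Overall the step has a reaction energy of 0.0 kcal/mol at B3LYP-D3(BJ)/def2-SVP in the gas phase, in electronic energy, between the minima at the two ends of the path.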